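One bond has to be made and one broken in `Clc1cccc([C@@H:3]([CH:8]=[CH2:5])[O:6][C:2](C(Cl)(Cl)Cl)=[NH:7])c1>>Clc1cccc(/[CH:3]=[CH:8]/[CH2:5][NH:7][C:2](C(Cl)(Cl)Cl)=[O:6])c1`: N7-C5 forms and O6-C3 breaks. The step drawn here, read from left to right, is a [3,3]-sigmatropic rearrangement of an allylic imidate to an amide (the Overman type). The reactant, `[CH2:5]=[CH:8][C@@H:3]([O:6][C:2](=[NH:7])C(Cl)(Cl)Cl)c1cccc(Cl)c1`, is built on a chain of six atoms, N7, C2, O6, C3, C8 and C5, with a double bond at each end. C2 carries the trichloromethyl group, a double bond to N7 and a single bond to O6, and N7 carries one hydrogen. O6 joins C2 to C3, a stereogenic carbon that bears one hydrogen, an aryl ring and a vinyl group made up of C8 and its terminal methylene carbon C5. The aryl ring has a chlorine meta to C3. N7 and C5 are the two ends of the chain, and no bond links them in the reactant. The aryl ring and the trichloromethyl group lie outside the chain, and no hydrogen changes its atom. Four further bonds change their order: C2-O6 rises to a double bond, C3-C8 rises to a double bond, N7-C2 drops to a single bond, and C8-C5 drops to a single bond. At the saddle point the reacting atoms form a ring of six atoms, a chair. The product, `[O:6]=[C:2]([NH:7][CH2:5]/[CH:8]=[CH:3]/c1cccc(Cl)c1)C(Cl)(Cl)Cl`, is an amide: C2 now bears a carbonyl oxygen, and N7 bears C5 as well as its hydrogen. C3 is no longer stereogenic, and the aryl ring and C5 stand trans across the new double bond. Geometries from B3LYP-D3(BJ)/def2-SVP; on them electronic energies in the gas phase, barriers from the reactant at its lowest located minimum. -1.3 kcal/mol: by so much this step's barrier moves from M06-2X/def2-TZVP, 34.7 kcal/mol, to ωB97M-V/def2-TZVP, 33.4 kcal/mol. Among the 92 steps of its class computed alike the median move is -2.1 kcal/mol; between -3.0 kcal/mol and -1.4 kcal/mol lie eight of ten: this step lies over the upper end of that span. In eight of ten or more of these steps the class's median, added to the barrier at M06-2X/def2-TZVP, gave the barrier at ωB97M-V/def2-TZVP to within 0.9 kcal/mol: on a next step of the class computed alike allow for that much. For this step too the sum came within the allowance: 32.6 kcal/mol, 0.8 kcal/mol from its barrier at ωB97M-V/def2-TZVP; that allowance is the span's longer side: a step can lie beyond the nearer end of the span and within the allowance; without the median added the miss is 1.3 kcal/mol; this step is one of the 92 steps counted.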